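`C[Si](C)(C)c1cc[n:6][c:9]([N:3]=[N+:8]=[N-:1])c1`

One bond has to be made, N6-N1, between the ring nitrogen and the terminal nitrogen of the azido group, and no bond has to be broken. In the same step C9-N3, a single bond in the reactant, gains double-bond character. N8-N1 is drawn as a double bond in the reactant. The whole event takes place within one molecule, the reactant `C[Si](C)(C)c1cc[n:6][c:9]([N:3]=[N+:8]=[N-:1])c1`, and no second partner enters. Its core is a pyridine ring, with N6 as the ring nitrogen and C9 as a ring carbon bonded to N6. C9 bears the azido group, a chain of three nitrogens attached through N3 and running on through N8 to N1. As drawn, N8 carries a formal positive charge and N1 a formal negative charge. The other ring carbon bonded to N6 carries a hydrogen. The trimethylsilyl group, a silicon atom with three methyl groups, is attached to a ring carbon of its own. Between C9 and that carbon lies one ring carbon with a hydrogen; between that carbon and N6 lie two such carbons. The product is `C[Si](C)(C)c1cc[n:6]2[c:9](c1)[n:3][n:8][n:1]2`. It contains two fused rings: a six-membered ring and a five-membered ring of four nitrogens and one carbon. In it, N6 is bonded to three neighbours, and the chain N3, N8, N1 is tied back to the ring at both of its ends. The drawn product carries no formal charges. The trimethylsilyl group stays on the same carbon of the six-membered ring, and each hydrogen stays on its carbon. No atom is lost, and reactant and product are isomers.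

As drawn, this reaction is an azide-tetrazole ring closure; a card of that class is counted over 57 such reactions that we have computed ourselves, each with a path that joins its two ends; all of them start from a 2-azidopyridine with a group at position 4. The level is ωB97M-V/def2-TZVP//B3LYP-D3(BJ)/def2-SVP in the gas phase, the energies are electronic, and a barrier counts from the minimum at the reactant end of the path. On the card the middle eight tenths of the barriers run from 19.7 kcal/mol to 20.4 kcal/mol, around a median of 20.1 kcal/mol. Tried on its own members, each left out in turn, the median of the others misses the calculated barrier by 0.2 kcal/mol on the mean; 100% of these estimates lie within two kcal/mol. Left out in its turn, this reaction is given 20.1 kcal/mol. The barrier from the calculation itself is 19.8 kcal/mol. Against the card's middle eight tenths this barrier lies at the span's lower edge. The estimate is 0.3 kcal/mol too high; this miss is about as large as the card's mean error, 0.2 kcal/mol. At the saddle point, N6-N1 measures 1.97 Å to 1.99 Å in eight of ten of the card's reactions, 1.98 Å by the card's estimate and 1.99 Å in the calculation. By how far its bonds have changed, this is an early transition state.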